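Notes to self, forecast first. The forecaster had the structures, the bonds that change, the level, the medium and the question in front of it, and it had no number from the calculation. It saw no geometry of the saddle point and no energy of any point on the path.

The step as drawn: `FC(F)(F)[C:6]#[C:4][CH2:1][S:7][CH:3]=[CH2:8]>>FC(F)(F)[C:6]([CH2:8][CH:3]=[S:7])=[C:4]=[CH2:1]`.

The step drawn here, read from left to right, is a propargyl Claisen-type [3,3]-sigmatropic rearrangement to an allene.

Reading the left side: S7 is bonded to C1, a methylene carbon, and to C3, which carries the vinyl end C8. C1 is attached to the alkyne, with the triple bond between C4 and C6, and the trifluoromethyl group stands on C6. Reading the right side: C8-C6 forms and S7-C1 breaks. C3-S7 rises to a double bond and C8-C3 drops to a single bond. C1-C4 gains double-bond character, C4-C6 drops from a triple to a double bond, and C6, C4 and C1 make up the allene. The sulfur end is now a thioaldehyde. At the transition state the reacting atoms form a ring of six atoms: C8, C3, S7, C1, C4 and C6.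

The forecaster reasoned that a long, soft carbon-sulfur bond should make the breaking side cheaper than in an ether. It expected a barrier somewhat below those of the oxygen and all-carbon relatives. The forecaster judged the thioaldehyde double bond to be comparatively weak. It concluded that the overall energy balance should be close to even. From that it expected a transition state near the middle of the path. It also expected the breaking S7-C1 to stand longer than the forming C8-C6 at the transition state, since a bond to sulfur should be longer to begin with.

Now the calculation. Unless something else is named, an energy here is an enthalpy at ωB97M-V/def2-TZVP on geometries from B3LYP-D3(BJ)/def2-SVP in the gas phase and a barrier is counted from the minimum at the reactant end of the path.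

The medium gets a quick check here. At B3LYP-D3(BJ)/def2-SVP, in electronic energy, a conductor-like polarizable continuum model of acetonitrile in place of the gas phase moves the barrier, counted from the reactant at its lowest located minimum, by 0.4 kcal/mol: the two values count as about the same. The other solvent gets the same check: at B3LYP-D3(BJ)/def2-SVP, in electronic energy, a conductor-like polarizable continuum model of toluene in place of the gas phase moves the barrier, counted from the reactant at its lowest located minimum, by 0.2 kcal/mol: the two values count as about the same.

Next, the height of the pass on the gas-phase surface. Keeping the structures of the saddle point and of the minima on both sides as B3LYP-D3(BJ)/def2-SVP gave them, the barrier in enthalpy above the minimum at the reactant end of the path in the gas phase is 17.3 kcal/mol at B3LYP-D3(BJ)/def2-SVP, 17.7 kcal/mol at B3LYP/6-31G(d), 20.5 kcal/mol at M06-2X/6-311+G(d,p), 21.9 kcal/mol at M06-2X/def2-TZVP and 23.2 kcal/mol at ωB97M-V/def2-TZVP. The blind forecast of 29.0 kcal/mol for the barrier in enthalpy above the minimum at the reactant end of the path at ωB97M-V/def2-TZVP//B3LYP-D3(BJ)/def2-SVP in the gas phase turned out 5.8 kcal/mol too high.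

The step as a whole comes to a -10.4 kcal/mol reaction energy between the minima at the two ends of the path, in enthalpy at ωB97M-V/def2-TZVP//B3LYP-D3(BJ)/def2-SVP in the gas phase. At this level and between these minima, the step runs further downhill than the nearly even balance that the forecaster expected.

Then the geometry. The new bond appears with C8-C6 measuring 1.52 Å at the product end of the path and C8-C6 measuring 2.10 Å at the transition state. The forecast of 2.25 Å for C8-C6 turned out 0.15 Å too long, which counts as a hit.

The sulfur side has S7-C1 measuring 1.84 Å at the reactant end of the path and S7-C1 measuring 2.21 Å at the transition state. The forecast of 2.45 Å for S7-C1 turned out 0.24 Å too long.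

For the electronic side of the saddle point, the charges are IAO charges and the bond orders are of Wiberg's kind, in the IAO basis, at B3LYP-D3(BJ)/def2-SVP. The two bonds that are drawn as made and broken show a bond order of 0.38 for C8-C6 at the transition state and a bond order of 0.55 for S7-C1. Further round the ring come a bond order of 1.36 for C3-S7 and a bond order of 1.41 for C1-C4. The vinyl and alkyne links show a bond order of 1.52 for C8-C3 and a bond order of 2.33 for C4-C6.

Sulfur carries a charge of 0.17 e on S7 at the reactant end of the path and a charge of 0.03 e on S7 at the transition state. Its methylene partner carries a charge of -0.34 e on C1 at the reactant end of the path and a charge of -0.29 e on C1 at the transition state.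

How far have the two main bonds come? C8-C6 stands at 39% of its change in bond order, and S7-C1 stands at 43% of its change in bond order. S7-C1 and C8-C6 are about equally far along at the transition state. The two forming and breaking bonds have made 41% of their change in bond order on average at the transition state. The path runs in one stage.

On the look of the saddle point as a whole, the blind forecast that the transition state would be central holds: this is a central transition state.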